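`[N-:9]=[N+:8]=[O:3].CCC[C:5]1=[CH:2]CCCC1>>CCC[C@:5]12CCCC[C@H:2]1[O:3][N:8]=[N:9]2`

`[N-:9]=[N+:8]=[O:3].CCOC(=O)[C:5]1=[CH:2]CCCC1>>CCOC(=O)[C@:5]12CCCC[C@H:2]1[O:3][N:8]=[N:9]2`

The pair shown is made of two reactions of a single class: each time, from left to right as drawn, a 1,3-dipolar cycloaddition of nitrous oxide to an alkene.

Both reactions have nitrous oxide on the left-hand side, with the atoms N9, N8 and O3 in a chain, and beside it an alkene whose double bond C2-C5 lies in a six-membered carbon ring. C2 carries one hydrogen and C5 carries none. The right-hand side of each reaction is a single bicyclic molecule. Two bonds form in both reactions, O3-C2 and N9-C5, and these close a five-membered ring of C2, C5, N9, N8 and O3, fused to the six-membered ring along C2-C5. C2-C5 drops to a single bond, and O3-N8 drops to a single bond. The formal charges on N8 and N9 are gone, and C2 and C5 are drawn as stereocentres. One group differs between the two reactions. In the propyl member C5 bears a propyl group; in the ethoxycarbonyl member C5 bears an ethoxycarbonyl group, joined through its carbonyl carbon. On both sides of each reaction the group sits directly on C5, an atom whose bonds change, and on the right-hand side that atom also holds N9. No bond inside the group changes.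

Gas phase and electronic energy are common to the four reaction energies; both reaction energies are defined alike: the difference between the separate, relaxed molecules of the two sides, with the left-hand side subtracted; a difference of 1.0 kcal/mol or less is too close to call; above that, the lower reaction energy is the more negative or less positive one; the structures of reactants and products were optimised once, at B3LYP-D3(BJ)/def2-SVP, and both levels use them.

The propyl member's reaction energy at B3LYP/def2-SVP amounts to -1.5 kcal/mol, the ethoxycarbonyl member's to 3.7 kcal/mol: a difference of 5.2 kcal/mol, and the propyl member lies lower.

At B3LYP-D3(BJ)/def2-SVP the propyl member shows a reaction energy of -8.4 kcal/mol, the ethoxycarbonyl member one of -2.5 kcal/mol: the propyl member is lower in reaction energy by 5.9 kcal/mol.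

The ethoxycarbonyl member's reaction energy less the propyl member's equals the energy of an exchange on paper, in which the ethoxycarbonyl member's reaction runs forwards and the propyl member's backwards.

Between B3LYP/def2-SVP and B3LYP-D3(BJ)/def2-SVP the shifts in reaction energy are -6.9 kcal/mol for the propyl member, -6.2 kcal/mol for the ethoxycarbonyl member; with its sign, the difference is +5.2 kcal/mol before and +5.9 kcal/mol after the change, 0.7 kcal/mol apart.

For 245 counted pairs from 216 reactions of the class, this change of level shifts a reaction energy by 4.9 kcal/mol and the difference within a pair by 0.5 kcal/mol, median sizes; in eight pairs out of ten the difference changes by at most 0.9 kcal/mol; of 181 pairs with a lower member at B3LYP/def2-SVP, that member is still the lower at B3LYP-D3(BJ)/def2-SVP in 165, the other one in none, and the call is too close in 16; the pairs counted for the class include this pair.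

For one more pair from the class, the difference at B3LYP/def2-SVP is kept as the estimate at B3LYP-D3(BJ)/def2-SVP, with 0.9 kcal/mol either way covering eight cases out of ten; the lower member stays the lower in 165 of 181 pairs that can be ranked; one reaction energy alone shifts by 4.9 kcal/mol in the median, at least double the 0.5 kcal/mol of a difference; the counts compare one setting with the other and give no verdict on either level.

Carried over unchanged, this pair's difference would be off by 0.7 kcal/mol, within the 0.9 kcal/mol allowed; and the propyl member keeps the lower reaction energy from B3LYP/def2-SVP to B3LYP-D3(BJ)/def2-SVP.

How often such an estimate holds was counted on some computed cases of the class; for further cases it may hold less often.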